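Begin with the drawing alone. The ring in `CC[C@@:9]1(c2ccc(Br)cc2)[CH2:7][C:2](=O)[O:4]1` has four atoms. C9 bears an ethyl group and the 4-bromophenyl ring, C7 is a bare methylene, C2 is the carbonyl carbon and O4 is the ring oxygen. The step as drawn is `CC[C@@:9]1(c2ccc(Br)cc2)[CH2:7][C:2](=O)[O:4]1>>CC[C:9](c1ccc(Br)cc1)=[CH2:7].O=[C:2]=[O:4]`. C7-C2 breaks and C9-O4 breaks, while C7-C9 rises to a double bond and O4-C2 rises to a double bond in the carbon dioxide that leaves. The partner in this pair is `CC[C@@:9]1(c2cc(F)cc(F)c2)[CH2:7][C:2](=O)[O:4]1`, with a 3,5-difluorophenyl ring in place of the 4-bromophenyl ring. The varied group sits directly on C9, an atom that gives up its bond to O4.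

What should such a group do? The forecaster reasoned that C9 would carry a partial positive charge at the saddle point, with the aryl ring conjugated to it. It reasoned that the 3,5-difluorophenyl group would withdraw strongly by induction and should raise the barrier. The forecaster argued that fluorines meta to C9 could offer no compensating donation. The 4-bromophenyl group should be nearly neutral toward a cation, and its para bromine might donate some lone-pair density. The forecaster expected the 4-bromophenyl member to have the lower barrier, and it guessed a size for the gap.

Now the barriers. Barriers are counted from the reactant at its lowest located minimum; unless something else is named they are given in electronic energy, in the gas phase, at ωB97M-V/def2-TZVP//B3LYP-D3(BJ)/def2-SVP. The blind forecast that the 4-bromophenyl member would have the lower barrier holds: the barrier in electronic energy above the reactant at its lowest located minimum at ωB97M-V/def2-TZVP//B3LYP-D3(BJ)/def2-SVP in the gas phase for the 4-bromophenyl member, 38.8 kcal/mol, is lower than that for the 3,5-difluorophenyl member, 40.2 kcal/mol. The gap itself comes next. The blind forecast of 2.0 kcal/mol for the gap by which the 4-bromophenyl member would lie below the other, both barriers taken in electronic energy above the reactant at its lowest located minimum at ωB97M-V/def2-TZVP//B3LYP-D3(BJ)/def2-SVP in the gas phase, came out 0.6 kcal/mol too large, which counts as a hit. In the calculation, the barrier in electronic energy above the reactant at its lowest located minimum at ωB97M-V/def2-TZVP//B3LYP-D3(BJ)/def2-SVP in the gas phase of the 4-bromophenyl member lies 1.4 kcal/mol below that of the 3,5-difluorophenyl member.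

A barrier is one number; what has to be known next is the shape of each saddle point. By bond order is meant the Wiberg bond order in the IAO basis, by charge the IAO charge, at B3LYP-D3(BJ)/def2-SVP.

The aryl group stands on C9. How long is C9-O4 in each member? C9-O4 at the transition state of the 3,5-difluorophenyl member, 2.23 Å, is shorter than that bond at the transition state of the 4-bromophenyl member, 2.29 Å. What of C7-C2, the other bond that breaks? The two saddle points show C7-C2 at 1.70 Å at the transition state of the 4-bromophenyl member and C7-C2 at 1.73 Å at the transition state of the 3,5-difluorophenyl member. Which of the pair has moved further within each member? At the transition state of the 4-bromophenyl member, C7-C2 is less advanced than C9-O4, and C9-O4 is further along than C7-C2 at the transition state of the 3,5-difluorophenyl member. Is either saddle point pushed toward one end of the path? The transition state is central in both members. What about the charges on the four atoms whose bonds change? The two members are about the same in the charge on C7, the charge on C9, the charge on O4 and the charge on C2, all at the transition state. Where does each step end? The reaction energy in electronic energy between the separate, relaxed molecules of the two sides at ωB97M-V/def2-TZVP//B3LYP-D3(BJ)/def2-SVP in the gas phase for the 3,5-difluorophenyl member, -6.5 kcal/mol, and that for the 4-bromophenyl member, -6.3 kcal/mol, are about the same.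

Now a second pair of barriers. The barrier in electronic energy above the reactant at its lowest located minimum at B3LYP-D3(BJ)/def2-SVP in the gas phase for the 4-bromophenyl member, 31.8 kcal/mol, is lower than that for the 3,5-difluorophenyl member, 34.0 kcal/mol.

Does the C9-O4 distance at the transition state go along with the barrier here?

In this pair the lower barrier in electronic energy above the reactant at its lowest located minimum at ωB97M-V/def2-TZVP//B3LYP-D3(BJ)/def2-SVP in the gas phase goes with the longer C9-O4 distance at the transition state.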